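In the six-membered ring of `O=[S@@:3]1[O:4][CH2:8][CH:5]=[CH:1][C@@H:6]1c1ccco1`, C6 bears the furan ring and is bonded to S3, while C8 is a methylene end bonded to O4. S3 also carries an oxygen outside the ring, and C1 and C5 are joined by the ring's one double bond. The step as drawn is `O=[S@@:3]1[O:4][CH2:8][CH:5]=[CH:1][C@@H:6]1c1ccco1>>O=[S:3]=[O:4].c1coc(/[CH:6]=[CH:1]/[CH:5]=[CH2:8])c1`. As drawn, from left to right, this step is a retro-hetero-Diels-Alder loss of sulfur dioxide from a sultine to a diene. Two bonds must break, C6-S3 and C8-O4. C6-C1 and C5-C8 rise to double bonds, C1-C5 drops to a single bond, and O4-S3 gains double-bond character.

The two breaking bonds differ in their surroundings. The forecaster reasoned that the furan ring could spread the partial radical or cationic character on C6 as the bond to sulfur stretched. It reasoned that C6-S3 should run ahead of C8-O4 at the transition state. C6-S3 was expected to be strongly stretched there. The forecaster thought that C8-O4 should be the shorter and stronger bond, and it expected that bond to keep substantial residual bonding at the transition state. The forecaster reasoned that the furyl group should stabilize the partly formed diene at the transition state, and it expected that effect to reduce the barrier.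

The bond orders are of Wiberg's kind, in the IAO basis and the charges are IAO charges, at B3LYP-D3(BJ)/def2-SVP. How far have the two bonds stretched at the saddle point? The starting ring has C6-S3 measuring 1.91 Å at the reactant end of the path and C8-O4 measuring 1.43 Å. The optimised transition structure has lengths of 2.46 Å for C6-S3 and 1.84 Å for C8-O4 at the transition state. The forecast of 2.50 Å for C6-S3 is 0.04 Å longer than the calculated value and counts as a hit. For the carbon-oxygen bond, the forecast of 2.02 Å for C8-O4 is 0.18 Å longer than the calculated value.

The same structure carries a bond order of 0.30 for C6-S3 and a bond order of 0.50 for C8-O4 in the two breaking bonds. Along the carbon chain of the emerging diene, the calculation finds a bond order of 1.34 for C6-C1, a bond order of 1.33 for C5-C8 and a bond order of 1.49 for C1-C5. Measured against the whole change, C6-S3 stands at 64% of its change in bond order, and C8-O4 stands at 48% of its change in bond order. On average the two breaking bonds stand at 56% of their change in bond order. The blind forecast that C6-S3 would be further along than C8-O4 at the transition state has the numbers leaning in its favour: they put C6-S3 ahead, though not by enough on every measure for a firm call. The two bond changes combine into a synchronicity of 0.86 at the transition state. The path runs in one stage, and the transition state is central.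

How high does this saddle point stand, and where does the step end? For the energies, energies are given in electronic energy at ωB97X-D/def2-TZVP//B3LYP-D3(BJ)/def2-SVP in the gas phase, unless something else is named, and a barrier is counted from the minimum at the reactant end of the path. The calculation gives a barrier in electronic energy above the minimum at the reactant end of the path at ωB97X-D/def2-TZVP//B3LYP-D3(BJ)/def2-SVP in the gas phase that comes to 22.1 kcal/mol. The blind forecast of 26.0 kcal/mol for the barrier in electronic energy above the minimum at the reactant end of the path at ωB97X-D/def2-TZVP//B3LYP-D3(BJ)/def2-SVP in the gas phase lies 3.9 kcal/mol over the calculated value. The step closes with a 0.2 kcal/mol reaction energy in electronic energy between the minima at the two ends of the path at ωB97X-D/def2-TZVP//B3LYP-D3(BJ)/def2-SVP in the gas phase.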